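Question: what has to change in `FC(F)(F)[C@@H:4]([CH:5]=[CH2:7])[O:8][C:1]#[N:9]>>FC(F)(F)/[CH:4]=[CH:5]/[CH2:7][N:9]=[C:1]=[O:8]`, and how high is the barrier of this step?

The bond N9-C7 has to be made and the bond O8-C4 has to be broken. As drawn, from left to right, this step is a [3,3]-sigmatropic rearrangement of an allylic cyanate or thiocyanate to an isocyanate or isothiocyanate.

The reactant `[CH2:7]=[CH:5][C@@H:4]([O:8][C:1]#[N:9])C(F)(F)F` is an allylic cyanate built on an open chain of six reacting atoms: C7, C5, C4, O8, C1 and N9. C4 is its stereocentre and bears four different partners: one hydrogen, the trifluoromethyl group, the oxygen O8 and the vinyl group. In that vinyl group C5 is the inner carbon, with one hydrogen, and C7 is the methylene end, with two hydrogens. O8 links C4 to C1, and C1 is joined to N9 by a triple bond, so the cyano group stands on oxygen. N9 bears nothing beyond C1, and the two ends of the chain, C7 and N9, share no bond in the reactant.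

N9-C7 forms between those two ends, and O8-C4 breaks within the chain. Four bonds change their order: C1-O8 rises to a double bond, N9-C1 drops to a double bond, C4-C5 rises to a double bond and C5-C7 drops to a single bond. At the saddle point the reacting atoms form a ring of six atoms.

What is new in `[O:8]=[C:1]=[N:9][CH2:7]/[CH:5]=[CH:4]/C(F)(F)F` is the isocyanate group on C7, with C1 between N9 and O8, and the double bond C4-C5, across which the trifluoromethyl group and C7 stand trans. C4 now bears the trifluoromethyl group and one hydrogen, and it is no longer a stereocentre.

Counted from the reactant at its lowest located minimum; in this class one molecule passes through the saddle point; all at B3LYP-D3(BJ)/def2-SVP in the gas phase, the geometries and harmonic frequencies too. Added here is the change in zero-point energy, the energy that a molecule's vibrations keep even at absolute zero. 15.3 kcal/mol in electronic energy, 14.4 kcal/mol with zero-point energy: a correction of -0.9 kcal/mol. 168 reactions counted for the class: a median correction of -0.9 kcal/mol, four in five between -1.4 kcal/mol and -0.6 kcal/mol. Taking 0.9 kcal/mol off the electronic barrier of each of these reactions gave the one with zero-point energy to within 0.5 kcal/mol in at least four cases in five: the margin to keep. 15.3 kcal/mol less 0.9 kcal/mol leaves 14.4 kcal/mol; computed: 14.4 kcal/mol; the gap, 0.0 kcal/mol, lies inside the margin.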